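A: On seeing `[H]/N=C(\[C:6](C)=[O:1])[CH:3](C)[NH2:9]` next to `[H]/N=C([CH:6](C)[OH:1])/[C:3](C)=[N:9]/[H]`, the forecaster thought of two hydrogens moving inside one molecule. H3 has to go from C3 to C6, and H9 has to go from N9 to O1.

B: So C6-H3 forms and O1-H9 forms, while C3-H3 breaks and N9-H9 breaks. How did the forecaster weigh the two transfers?

A: The forecaster reasoned that H9 would cross between nitrogen and oxygen through a comfortable cyclic arrangement. It reasoned that this part should be easy. C3 and C6 are both bonded to the same central imine carbon. The forecaster expected the transfer between these two carbons to be the costly one.

B: A shift between two carbons with one carbon between them, then. What would that mean for the climb?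

A: The forecaster expected a tight arrangement with poor overlap for the migrating hydrogen, and it expected the central imine group to give little help. The barrier should, in the forecaster's view, be set by that shift.

B: And the lengths?

A: The forecaster expected the forming carbon-hydrogen bond to be stretched beyond a normal bond. The breaking nitrogen-hydrogen bond should be elongated only moderately.

B: What about the place of the saddle point on the path?

A: The forecaster judged that trading a carbonyl and an amine for an imine and an alcohol should be close to neutral in energy. It reasoned that the transition state would therefore be central.

B: Then to the calculation. Where do the four hydrogen contacts stand at the saddle point?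

A: The calculation gives C6-H3 at 1.55 Å and O1-H9 at 1.68 Å and C3-H3 at 1.84 Å and N9-H9 at 1.05 Å at the transition state. For reference, the starting values are a C3-H3 distance of 1.11 Å at the reactant end of the path and an N9-H9 distance of 1.02 Å.

B: Lengths alone are hard to compare between unlike bonds. What do the bond orders say?

A: A word on definitions: the charges are IAO charges and the bond orders are of Wiberg's kind, in the IAO basis, at B3LYP-D3(BJ)/def2-SVP. The calculation finds that C3-H3 has covered 74% of the way to its product bond order at the transition state, and that C6-H3 has covered 43% of the way to its product bond order.

B: And the hydrogen on nitrogen?

A: By the same calculation, N9-H9 has covered 19% of the way to its product bond order, while O1-H9 has covered 15% of the way to its product bond order. As for the whole set, on average the four forming and breaking bonds stand at 38% of their change in bond order.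

B: Which motion carries the molecule over the top?

A: The calculation finds a single imaginary frequency of 928i cm-1. In that mode, of the stretching of the four forming and breaking bonds in the imaginary mode, C3-H3 makes up 50%, and of the stretching of the four forming and breaking bonds in the imaginary mode, C6-H3 makes up 44%.

B: Does H3 travel with electron density of its own?

A: The calculation puts 0.11 e on H3 at the reactant end of the path and -0.07 e on H3 at the transition state.

B: And the sequence of events?

A: According to the calculation, along the path the bonds change in one stage. Within it, along the path N9-H9 lags behind C3-H3, and along the path O1-H9 lags behind C6-H3.

B: Now the energies. On what footing are they given?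

A: The convention is this: barriers are counted from the minimum at the reactant end of the path; unless something else is named they are given in electronic energy, in the gas phase, at M06-2X/def2-TZVP//B3LYP-D3(BJ)/def2-SVP. The calculation gives a barrier of 59.6 kcal/mol in electronic energy above the minimum at the reactant end of the path at M06-2X/def2-TZVP//B3LYP-D3(BJ)/def2-SVP in the gas phase.

B: And across the whole step?

A: The calculation gives a reaction energy of 1.0 kcal/mol in electronic energy between the minima at the two ends of the path at M06-2X/def2-TZVP//B3LYP-D3(BJ)/def2-SVP in the gas phase.

B: Then the guesses, one at a time. The height?

A: On the barrier, the blind forecast of 58.0 kcal/mol for the barrier in electronic energy above the minimum at the reactant end of the path at M06-2X/def2-TZVP//B3LYP-D3(BJ)/def2-SVP in the gas phase came out 1.6 kcal/mol too low, which counts as a hit.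

B: The place of the saddle point?

A: On that, the blind forecast that the transition state would be central does not hold: the transition state is early.

B: The new bond to C6?

A: For that length, the blind forecast of 1.42 Å for C6-H3 at the transition state came out 0.13 Å too short, which counts as a hit.

B: And the bond from nitrogen to H9?

A: There, the forecast of 1.25 Å for N9-H9 came out 0.20 Å too long.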